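Exam question: follow the step `Cc1cccc([C:6]#[N+:5][S-:9])c1.C[CH:4]=[CH2:3]>>Cc1cccc([C:6]2=[N:5][S:9][CH2:3][C@H:4]2C)c1` along its path from the reactant end to the product end, and state where its transition state lies and how high its barrier stands.

Two bonds have to be made, C6-C4 and S9-C3, and no bond has to be broken as drawn. C4-C3 drops to a single bond. C6-N5 is drawn as a triple bond on the left and as a double bond on the right.

One reactant, `Cc1cccc([C:6]#[N+:5][S-:9])c1`, is a benzene ring with a methyl group and, in the position meta to it, the three-atom chain C6, N5, S9. C6 is attached to the ring and joined to N5 by the triple bond. N5 carries the formal plus charge, and S9, at the open end of the chain, carries the formal minus charge. The other reactant, `[CH2:3]=[CH:4]C`, is propene: C4 bears the methyl group, and C3 is the methylene end, joined to C4 by the double bond. C6 and S9 are the two ends of the chain, and C4 and C3 are the two ends of the double bond, so each end of the one is joined to an end of the other: C6 to C4, and S9 to C3.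

The product, `Cc1cccc([C:6]2=[N:5][S:9][CH2:3][C@H:4]2C)c1`, holds a new five-membered ring, which carries the methylphenyl group. In this product N5 and S9 bear no formal charge.

The step drawn here, read from left to right, is a 1,3-dipolar cycloaddition of a nitrile sulfide to an alkene.

For the numbers, barriers are counted from the complex of the two partners; unless something else is named they are given in electronic energy, in the gas phase, at B3LYP-D3(BJ)/def2-SVP. In the same way, by bond order is meant the Wiberg bond order in the IAO basis.

The atoms to watch along the path are C6 and C4, and S9 and C3. At 24% of the stretch of the path in which the bonds change the electronic energy at B3LYP-D3(BJ)/def2-SVP in the gas phase is 12.3 kcal/mol above the complex of the two partners, with C6-C4 at 2.45 Å (bond order 0.14), S9-C3 at 2.82 Å (0.15).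

Where does the transition state lie? The transition state lies at 38% of the stretch of the path in which the bonds change.

How high is the barrier at this saddle point? The climb comes to a barrier of 13.7 kcal/mol in electronic energy above the complex of the two partners at B3LYP-D3(BJ)/def2-SVP in the gas phase. Beside it stands a barrier of 16.3 kcal/mol in electronic energy above the complex of the two partners at ωB97M-V/def2-TZVP//B3LYP-D3(BJ)/def2-SVP in the gas phase.

How far have the bond changes come at the transition state? Judged by how far the bond changes have come at the transition state, 28% on average (under 40% early, over 60% late), the transition state is early; the per cent of the stretch says where it lies on the way, which is another measure. The path has a single stage.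

Look again at C6 and C4, and at S9 and C3. At 100% of the stretch of the path in which the bonds change the electronic energy at B3LYP-D3(BJ)/def2-SVP in the gas phase is 26.1 kcal/mol below the complex of the two partners, with C6-C4 at 1.58 Å (bond order 0.95), S9-C3 at 2.09 Å (0.89).

The point at 100% of that stretch is not the path's end: its energy stands 9.9 kcal/mol above the minimum at the product end of the path. The calculation gives a reaction energy in electronic energy between the minima at the two ends of the path at B3LYP-D3(BJ)/def2-SVP in the gas phase that comes to -36.0 kcal/mol. On the same geometries the more reliable ωB97M-V/def2-TZVP gives this step a reaction energy of -45.7 kcal/mol.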